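What sits on the reacting atoms, and what has to be known about them? The step is drawn as `CCC[CH2:3][OH:6].C/[N:4]=[CH:8]/c1ccoc1>>CCC[CH:3]=[O:6].C[NH:4][CH2:8]c1ccoc1`. C3 carries a propyl chain, O6 and H3, and O6 carries H6. C8 carries a furan ring and H3 arrives there, while N4 carries a methyl group. H3-C3 breaks and H3-C8 forms. O6-H6 breaks and H6-N4 forms. C3-O6 rises to a double bond, and C8-N4 drops to a single bond.

The step drawn here, read from left to right, is an uncatalysed transfer of two hydrogens from an alcohol to an imine.

How costly should that be? The forecaster reasoned that a hydride would have to leave a carbon with no particular activation. It expected C8 to be only modestly electrophilic and expected no charge separation to be stabilised. The forecaster thought that the furan ring on C8 would make the imine somewhat less willing to be reduced. It expected the methyl group on N4 to weaken the electrophilicity of C8 a little, and it expected the propyl chain to help hydride release only slightly. And the balance of the whole step? The forecaster reasoned that the alcohol would pay energy on losing two hydrogens, and that the imine would release energy on gaining them. It expected a carbonyl bond to be stronger than an imine bond and the two terms to nearly cancel. It also expected the lost conjugation between imine and furan ring to tip the balance slightly towards the reactants.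

Before any number can answer this, the convention has to be fixed: the level is ωB97M-V/def2-TZVP//B3LYP-D3(BJ)/def2-SVP in the gas phase, the energies are given in electronic energy and a barrier is counted from the separated molecules, unless something else is named. The calculation finds a 30.2 kcal/mol barrier above the separated molecules, in electronic energy at ωB97M-V/def2-TZVP//B3LYP-D3(BJ)/def2-SVP in the gas phase. As for the climb, the blind forecast of 38.0 kcal/mol for the barrier in electronic energy above the separated molecules at ωB97M-V/def2-TZVP//B3LYP-D3(BJ)/def2-SVP in the gas phase came out 7.8 kcal/mol too high.

Is that bare figure the barrier, though? Zero-point energy comes first and brings a 28.1 kcal/mol barrier above the separated molecules, in electronic energy with zero-point energy at ωB97M-V/def2-TZVP//B3LYP-D3(BJ)/def2-SVP in the gas phase. Enthalpy comes next, with a 27.7 kcal/mol barrier above the separated molecules, in enthalpy at ωB97M-V/def2-TZVP//B3LYP-D3(BJ)/def2-SVP in the gas phase. Free energy then yields a 39.7 kcal/mol barrier above the separated molecules, in free energy (harmonic, 1 atm) at ωB97M-V/def2-TZVP//B3LYP-D3(BJ)/def2-SVP in the gas phase.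

What of the soft vibrations? The treatment of low modes after Grimme gives each vibration an entropy between that of a harmonic oscillator and that of a free rotor, closer to the rotor the softer the vibration, while zero-point energy and enthalpy stay harmonic. That treatment yields a 41.3 kcal/mol barrier above the separated molecules, in free energy (low modes after Grimme, 1 atm) at ωB97M-V/def2-TZVP//B3LYP-D3(BJ)/def2-SVP in the gas phase. A change of standard state gives a 37.8 kcal/mol barrier above the separated molecules, in free energy (harmonic, 1 M) at ωB97M-V/def2-TZVP//B3LYP-D3(BJ)/def2-SVP in the gas phase. The same change with Grimme's low modes gives a 39.4 kcal/mol barrier above the separated molecules, in free energy (low modes after Grimme, 1 M) at ωB97M-V/def2-TZVP//B3LYP-D3(BJ)/def2-SVP in the gas phase.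

And how much hangs on the method? One set of structures, the saddle point and the minima on both sides as optimised at B3LYP-D3(BJ)/def2-SVP, gives a barrier in electronic energy above the separated molecules in the gas phase of 20.7 kcal/mol at B3LYP-D3(BJ)/def2-SVP, 23.1 kcal/mol at PBE0-D3(BJ)/def2-TZVP, 27.6 kcal/mol at ωB97X-D/6-311+G(d,p), 28.2 kcal/mol at ωB97X-D/def2-TZVP and 30.2 kcal/mol at ωB97M-V/def2-TZVP. What does each step away from the geometries' own level change? To begin with, from B3LYP-D3(BJ)/def2-SVP to PBE0-D3(BJ)/def2-TZVP//B3LYP-D3(BJ)/def2-SVP the barrier, counted from the separated molecules, rises by 2.4 kcal/mol; both barriers are in electronic energy in the gas phase. Next, from B3LYP-D3(BJ)/def2-SVP to ωB97X-D/6-311+G(d,p)//B3LYP-D3(BJ)/def2-SVP the barrier, counted from the separated molecules, rises by 6.9 kcal/mol; both barriers are in electronic energy in the gas phase. Then, from B3LYP-D3(BJ)/def2-SVP to ωB97X-D/def2-TZVP//B3LYP-D3(BJ)/def2-SVP the barrier, counted from the separated molecules, rises by 7.5 kcal/mol; both barriers are in electronic energy in the gas phase.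

Where does the step lead? The path closes with a 3.9 kcal/mol reaction energy between the minima at the two ends of the path, in electronic energy at B3LYP-D3(BJ)/def2-SVP in the gas phase. The same path shows a 0.4 kcal/mol reaction energy between the minima at the two ends of the path, in electronic energy at ωB97M-V/def2-TZVP//B3LYP-D3(BJ)/def2-SVP in the gas phase. The free molecules show a -2.6 kcal/mol reaction energy between the separate, relaxed molecules of the two sides, in electronic energy at ωB97M-V/def2-TZVP//B3LYP-D3(BJ)/def2-SVP in the gas phase. The blind forecast of 2.0 kcal/mol for the reaction energy in electronic energy between the separate, relaxed molecules of the two sides at ωB97M-V/def2-TZVP//B3LYP-D3(BJ)/def2-SVP in the gas phase came out 4.6 kcal/mol too high.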